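The bonds that have to be made and broken are read from the labelled reaction `CO[C:6]1=[CH:5]C[CH:1]=[CH:3]1.N#C[C:9]#[C:8]C#N>>CO[C:6]1=[CH:3][C@@H:1]2C[C@H:5]1[C:9](C#N)=[C:8]2C#N`. The step drawn here, read from left to right, is a Diels-Alder reaction with an alkyne as the dienophile. Two new bonds have to be made, C5-C9 and C1-C8, and no bond breaks outright; every other change is a change of bond order. The diene `CO[C:6]1=[CH:5]C[CH:1]=[CH:3]1` is a five-membered carbon ring. C5 and C6 are joined by a double bond, C3 and C1 by a second double bond, and the single bond C6-C3 links these two. A methylene group closes the ring between C1 and C5, the two ends of the diene. C6, an inner carbon of the diene, bears a methoxy group, and C5, C3 and C1 each bear one hydrogen. The diene is therefore unsymmetrical as drawn: C5 stands next to the carbon with the methoxy group, whereas C1 stands next to C3. The dienophile `N#C[C:9]#[C:8]C#N` has a triple bond between C9 and C8, and each of these two carbons bears one cyano group. C5 bonds to C9 and C1 bonds to C8. C5-C6 drops to a single bond, C3-C1 drops to a single bond, C6-C3 rises to a double bond, and C9-C8 drops to a double bond. At the saddle point the reacting atoms form a ring of six atoms. The product `CO[C:6]1=[CH:3][C@@H:1]2C[C@H:5]1[C:9](C#N)=[C:8]2C#N` contains a new six-membered ring, and the methylene group now forms a one-carbon bridge across it between C1 and C5. Each of these two bridgehead carbons keeps one hydrogen, C6 keeps its methoxy group, and C9 and C8 keep their cyano groups. Geometries from B3LYP-D3(BJ)/def2-SVP; on them electronic energies in the gas phase, barriers from the separated molecules. From B3LYP-D3(BJ)/def2-SVP to ωB97M-V/def2-TZVP this step's barrier goes from 4.2 kcal/mol to 9.0 kcal/mol: by +4.8 kcal/mol. Of its class 78 steps are computed alike: for them that move has a median of +5.5 kcal/mol, and eight of ten lie between +3.9 kcal/mol and +7.8 kcal/mol: this step lies inside that span. Add the class's median to a barrier at B3LYP-D3(BJ)/def2-SVP: in eight of ten or more of these steps the sum lay within 2.3 kcal/mol of the barrier at ωB97M-V/def2-TZVP; on a next step of the class allow for as much. Tried on this step: 9.7 kcal/mol expected, 9.0 kcal/mol found at ωB97M-V/def2-TZVP: off by 0.7 kcal/mol, inside the allowance.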